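The bonds to be made and broken carry their atom labels in `C/[C:5](O[CH:1]=O)=[CH:6]\N>>C[C@@:5]1([CH2:6]N)O[C:1]1=O`. The steps of one class all share one pattern of changing bonds between the same elements; in this step a carbon-carbon bond forms, a carbon-hydrogen bond forms, a carbon-hydrogen bond breaks and a carbon-carbon double bond becomes a single bond; the members are steps that start from one molecule, taken from a public data set and computed anew. In the steps of one class the same bonds change and the same ones share an atom; the members have at most 9 non-hydrogen atoms. C6-H1 and C5-C1 are the new bonds, C1-H1 is the bond that breaks, and C5-C6 drops to a single bond. The one reactant is an open-chain formate ester of an enol, with its double bond between C5 and C6. C5 carries a methyl group and the ester oxygen. C6 carries an amino group and one hydrogen. C1 is the formyl carbon: it holds H1 and a carbonyl oxygen, and the ester oxygen links it to C5. H1 passes from C1 to C6, and C1 binds to C5, the atom with which it shares the ester oxygen. At the saddle point the reacting atoms C1, H1, C6 and C5 form a ring of four atoms. The product has a new three-membered ring of C5, the ester oxygen and C1, and C1 now bears no hydrogen. C5 is a quaternary stereocentre with the configuration as drawn, and C6 is a methylene carbon bearing the amino group and the former H1.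

Barriers from the minimum at the reactant end of the path, in electronic energy, in the gas phase, on geometries optimised at B3LYP-D3(BJ)/def2-SVP. At M06-2X/def2-TZVP this step's barrier is 85.0 kcal/mol, at ωB97M-V/def2-TZVP 83.8 kcal/mol: a move by -1.2 kcal/mol. In its class, 53 steps computed alike, the same change comes to -0.5 kcal/mol in the median and to between -2.0 kcal/mol and +0.8 kcal/mol in eight of ten: this step lies inside that span. The class's median move is small, -0.5 kcal/mol, so it is the allowance that counts; for a next step of this class computed alike, add the class's median to its barrier at M06-2X/def2-TZVP and allow 1.5 kcal/mol either way for the barrier at ωB97M-V/def2-TZVP: eight of ten or more of the counted steps lay inside. Two distances for this step: 1.2 kcal/mol between its barriers at M06-2X/def2-TZVP and at ωB97M-V/def2-TZVP as they stand, 0.7 kcal/mol once the median is added (84.5 kcal/mol): the latter is within the allowance. This step is one of the 53 steps counted.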